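How high is the barrier for this step? We start at the board with the drawing: `[Pd+:3]<-1<-2([c:1]3c(c(Cl)ccc3)NCc3c[nH]cn3)(<-[P:6](CCC[P:4]1(C)C)(C)C)<-[CH:5](C#N)=[CH2:2]2>>[Pd+:3]<-1<-2([C@@H:5]([CH2:2][c:1]32cccc(Cl)c3NCc2nc[nH]c2)C#N)<-[P:6](C)(C)CCC[P:4]1(C)C`

On Pd3 we read the aryl carbon C1 and the alkene C5-C2, whose C5 bears a nitrile group. The change drawn is an insertion of an alkene into a bond between cationic palladium and an aryl carbon. The ring carbon next to C1 carries an amino arm, the carbon beyond it carries a chlorine, and an imidazole ring hangs from a methylene link on the amino nitrogen. At the start Pd3 holds bis(dimethylphosphino)propane, and P4 and P6 each carry methyl groups. Arrows in the drawing mark ligand atoms that lend electrons to the metal, and neighbouring carbons with arrows are held side-on as one unit. Coordinates and energies are those of a neural network potential named OrbMol v2. In the drawing C1-C2 forms while Pd3-C2 breaks, Pd3-C1 loosens and C5-C2 drops from a double to a single bond. In the end form C5 is bonded to Pd3 and keeps its nitrile group, and C2 links C5 to the ring at C1. C1 stays on Pd3 at the end in a looser hold, drawn as an arrow. The whole is a singly charged cation, computed without a counterion. At the start C1 stands across Pd3 from P6, at the end C5 from P4; rearranged forms were not examined. The earlier and later steps of the cycle were not computed. The alkene starts in the plane of the other ligands, so no turn from an upright form is in the barrier.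

The forecaster saw the structures, the type of step, the method and a remark on the start, but no number. The forecaster took the strongly donating phosphine at P6 to weaken the Pd3-C1 bond and ready the aryl group to migrate. It reasoned that the electron-rich diphosphine would push the aryl group towards the alkene, while the positive charge kept the alkene electrophilic. The nitrile, it argued, made the alkene a weak donor but a good acceptor, which marked the unsubstituted end C2 as the natural target and left palladium on C5, where the new bond would be stabilised. It pictured the aryl ring standing roughly perpendicular to the coordination plane, with its pi system helping the migration, the amino arm adding little strain and the imidazole arm staying mostly a spectator. It judged the barrier middling. It reasoned that a strong carbon-carbon bond would replace a weak alkene pi bond and the metal-alkene hold, yet only a weak contact from C1 would remain at the open site, and it judged the step clearly exothermic. It saw the saddle as an ordinary ring-like arrangement, with the bond from palladium to the aryl carbon only a little stretched.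

Now we turn to the calculation and take the geometry first. C1-C2 runs from 2.58 Å in the reactant form to 2.12 Å at the saddle point and to 1.53 Å in the product form. On C1-C2 at the transition state the forecaster named 2.05 Å, which is 0.07 Å too short. Pd3-C1 runs from 2.07 Å in the reactant form to 2.12 Å at the saddle. On Pd3-C1 at the transition state the forecaster offered 2.13 Å, which is 0.01 Å too long. At the saddle point Pd3-C2 comes to 2.38 Å; it is 2.39 Å in the reactant form and 2.74 Å in the product form. At the saddle point Pd3-C5 is 2.18 Å, in the product form 2.09 Å. C5-C2 passes from 1.36 Å through 1.41 Å at the saddle to 1.53 Å. Pd3-P6 is 2.40 Å in the reactant form, 2.32 Å at the saddle point and 2.26 Å in the product form. In the reactant form Pd3-P4 is 2.28 Å, at the transition state 2.30 Å, in the product form 2.36 Å.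

Next we write up the energies. OrbMol v2 imitates ωB97M-V/def2-TZVPD, and a small network trained at that level on similar steps corrected its electronic energies. We start a fresh column on the board. Gas-phase electronic energy is meant, measured from the starting form. At the top of the column we write a 2.3 kcal/mol barrier. One starting conformer underlies the barrier. The guess of 15.0 kcal/mol for the barrier turned out 12.7 kcal/mol too high. The step ends 26.0 kcal/mol below its start. The forecast of -15.0 kcal/mol for the end minus the start came out 11.0 kcal/mol too high. Beside these entries we add a barrier that comes to 28.3 kcal/mol for the way back. In one direction, forward or back, the barrier is near the method's error.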